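`CN(C)C(=O)[C@@H:9]1[CH:11]=[CH:7][CH2:1][CH:10]=[CH:4]1`

Study note, reading the drawing: a dimethylamide group sits on C9, one of the reacting ring carbons, and a plain methylene carbon, C1, stands across the ring from it, in `CN(C)C(=O)[C@@H:9]1[CH:11]=[CH:7][CH2:1][CH:10]=[CH:4]1>>CN(C)C(=O)[c:9]1[cH:11][cH:7][cH:1][cH:10][cH:4]1.[H][H]`. As drawn, from left to right, this step is a loss of dihydrogen from a cyclohexa-1,4-diene to an arene.

The reactant is a six-membered carbon ring with two drawn double bonds, C11-C7 and C10-C4. Two saturated ring carbons separate those double bonds: C9 on one side and C1 on the other. C9 bears the carbonyl carbon of the dimethylamide group, the hydrogen H9, and the ring neighbours C11 and C4. C1 bears H1, another hydrogen, and the ring neighbours C7 and C10. The four alkene carbons C11, C7, C10 and C4 each carry one hydrogen. The amide nitrogen stands on the carbonyl carbon and carries two methyl groups; none of the bonds of that group is on the list of changes.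

Now the bonds. Two bonds break, H9-C9 and C1-H1, one at each saturated carbon. One bond forms: H9-H1, which joins those two hydrogens into dihydrogen. Four ring bonds gain double-bond character: C9-C11, C9-C4, C7-C1 and C1-C10, the four drawn single bonds of the ring. C11-C7 and C10-C4 start as the drawn double bonds and end as ring bonds of the arene. What is new in the organic product is the benzene ring: C9 has the dimethylamide group as its one substituent, and C1 has one hydrogen.

The geometries come from B3LYP-D3(BJ)/def2-SVP; the barriers, electronic energies in the gas phase, count from the reactant at its lowest located minimum. From B3LYP-D3(BJ)/def2-SVP to ωB97M-V/def2-TZVP this step's barrier goes from 46.5 kcal/mol to 50.0 kcal/mol: by +3.5 kcal/mol. That move has a median of +3.6 kcal/mol in its class (73 steps computed alike) and runs from +3.2 kcal/mol to +4.0 kcal/mol in eight of ten: this step lies inside that span. A next step of this class computed alike: its barrier at B3LYP-D3(BJ)/def2-SVP plus the class's median, give or take 0.4 kcal/mol, is what to expect at ωB97M-V/def2-TZVP: it held in eight of ten or more of these steps. This step's own sum, 50.1 kcal/mol, misses its barrier at ωB97M-V/def2-TZVP by 0.1 kcal/mol: within the allowance.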